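Start with what the drawing gives you: `Cn1cc[n:8]c1.C=C[CH2:2][Br:9]>>C=C[CH2:2][n+:8]1ccn(C)c1.[Br-:9]`. The first partner is a five-membered ring with two nitrogens. N8 bears no substituent, and the other ring nitrogen bears a methyl group. In the second partner, C2 is a methylene carbon that carries Br9 on one side and a vinyl group on the other. On the right of the arrow, C2 is bonded to N8, the ring has a positive formal charge, and Br9 stands alone as bromide. One bond forms, N8-C2, and one breaks, C2-Br9. The step drawn here, read from left to right, is a Menshutkin-type alkylation of an azine or azole at nitrogen by an alkyl halide.

What would you make of this with only the structures in hand? Here is what a forecaster expected from them. The forecaster reasoned that the two bond changes should pass through a single saddle point with no intermediate. The forecaster argued that charge separation would have to come a good way before the polar product stabilization would set in, and it concluded that the transition state would be late. The forecaster expected C2-Br9 to stretch and weaken before N8-C2 formed to any great degree, because a good leaving group should depart readily. The forecaster reasoned that a good nucleophile, an activated primary allylic carbon, a good leaving group and a polar medium should all ease the barrier.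

Now for the calculation: the level is B3LYP-D3(BJ)/ma-def2-SVP (with p functions on hydrogen) in a conductor-like polarizable continuum model of acetonitrile, the energies are given in electronic energy and a barrier is counted from the complex of the two partners, unless something else is named; the geometries were optimised in that medium too. Also, by bond order is meant the Wiberg bond order in the IAO basis, by charge the IAO charge.

How does the path run, then? The blind forecast that the path would run in one stage holds: the path runs in one stage.

Where does the transition state lie? The transition state is reached at 41% of the stretch of the path in which the bonds change. Look at N8, C2 and Br9 at that place: once 41% of the stretch of the path in which the bonds change lies behind, the electronic energy at B3LYP-D3(BJ)/ma-def2-SVP (with p functions on hydrogen) in a conductor-like polarizable continuum model of acetonitrile has come to 10.0 kcal/mol above the complex of the two partners; N8-C2 measures 2.30 Å (bond order 0.23), C2-Br9 measures 2.51 Å (0.45). The blind forecast that the transition state would be late does not hold: judged by how far the bond changes have come at the transition state, 38% on average (under 40% early, over 60% late), the transition state is early; the per cent of the stretch says where it lies on the way, which is another measure.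

How high is the climb? The calculation gives a barrier of 15.7 kcal/mol at ωB97M-V/def2-TZVP//B3LYP-D3(BJ)/ma-def2-SVP (with p functions on hydrogen) in a conductor-like polarizable continuum model of acetonitrile, in electronic energy, above the complex of the two partners. Beside it stands a barrier of 10.0 kcal/mol at B3LYP-D3(BJ)/ma-def2-SVP (with p functions on hydrogen) in a conductor-like polarizable continuum model of acetonitrile, in electronic energy, above the complex of the two partners. The blind forecast of 18.0 kcal/mol for the barrier in electronic energy above the complex of the two partners at B3LYP-D3(BJ)/ma-def2-SVP (with p functions on hydrogen) in a conductor-like polarizable continuum model of acetonitrile proved 8.0 kcal/mol too high.

Do the two bonds change together or one after the other? The blind forecast that C2-Br9 would change before N8-C2 along the path holds: along the path N8-C2 lags behind C2-Br9. Put in figures, C2-Br9 reaches half of its change at 40% of the stretch of the path in which the bonds change, and N8-C2 reaches half of its change at 61% of that stretch.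

Look at N8-C2 and C2-Br9 again on the other side of the saddle point: once 96% of the stretch of the path in which the bonds change lies behind, the electronic energy at B3LYP-D3(BJ)/ma-def2-SVP (with p functions on hydrogen) in a conductor-like polarizable continuum model of acetonitrile has come to 13.9 kcal/mol below the complex of the two partners; N8-C2 measures 1.65 Å (bond order 0.83), C2-Br9 measures 3.08 Å (0.03). The path goes on beyond the point at 96% of that stretch: the energy there is still 14.2 kcal/mol above the minimum at the product end of the path. The step has a reaction energy of -28.1 kcal/mol at B3LYP-D3(BJ)/ma-def2-SVP (with p functions on hydrogen) in a conductor-like polarizable continuum model of acetonitrile, in electronic energy, between the minima at the two ends of the path.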